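Bonds to make and break, read off `CC(=O)O[C:8]1=[CH:6][CH:1]=[C:4](C)[CH2:11][CH2:10]1.[CH2:9]=[CH2:5]>>CC(=O)O[c:8]1[cH:6][cH:1][c:4](C)[cH:11][cH:10]1.[CH3:9][CH3:5]`: H11-C9 and H10-C5 form, H11-C11 and C10-H10 break. The step drawn here, read from left to right, is a transfer of two hydrogens from a dihydroarene to an alkene, drawn as one step. The ring molecule `CC(=O)O[C:8]1=[CH:6][CH:1]=[C:4](C)[CH2:11][CH2:10]1` is a six-membered carbocycle. Going round it: C8, C6, C1, C4, C11, C10, and back to C8. C8 carries an acetoxy group through its ester oxygen, and C4 carries a methyl group. Double bonds are drawn at C8-C6 and C1-C4, with C6-C1 as the single bond between them. C6 and C1 bear one hydrogen each. C11 and C10 are the two ring methylene carbons, neighbours in the ring; C11 is bonded to C4, and C10 to C8. H11 is one of the two hydrogens on C11, H10 one of the two on C10. The second molecule, `[CH2:9]=[CH2:5]`, is ethene: C9 and C5 are two methylene ends joined by a double bond. Each end takes one hydrogen, and C9-C5 drops to a single bond. New in the products: a benzene ring in `CC(=O)O[c:8]1[cH:6][cH:1][c:4](C)[cH:11][cH:10]1`, where C11 and C10 now bear one hydrogen each, and ethane, `[CH3:9][CH3:5]`, where C9 and C5 bear three hydrogens each. In this class two molecules meet at the saddle point; level, geometries and harmonic frequencies: B3LYP-D3(BJ)/def2-SVP; ideal gases, 298.15 K, 1 atm each; barriers count from the separated molecules. A Gibbs free energy of activation adds to the electronic barrier the changes in zero-point energy, thermal enthalpy and, times minus the temperature, entropy. This step's correction, +8.1 kcal/mol, is the barrier in free energy, 30.5 kcal/mol, less the electronic barrier, 22.4 kcal/mol. At the saddle point the two partners travel and tumble as one body; the free motion that is lost shows in the entropy term, +11.6 kcal/mol by itself. Four in five of 50 counted steps of the class show a correction from +8.4 kcal/mol to +9.8 kcal/mol, median +8.7 kcal/mol; this step's correction lies under that range. Adding 8.7 kcal/mol to the electronic barrier of each of these steps gave the one in free energy to within 1.1 kcal/mol in at least four cases in five: the margin to keep. On this step the rule predicts 31.1 kcal/mol, the calculation finds 30.5 kcal/mol, 0.6 kcal/mol away, inside the margin; the margin is the greater distance from the median to an end of the range, so a step past the end nearer the median may still fall inside it. With the geometries unchanged, a better level, ωB97M-V/def2-TZVP, gives this step an electronic barrier of 33.9 kcal/mol.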